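`COC(=O)c1ccc([C@@H:6]([F:7])[CH2:4][SiH3:2])cc1`

C6 carries F7, a hydrogen and an aryl ring, and that ring holds a methyl ester group para to C6. C4 is the methylene next to C6, and it bears the silyl group built on Si2. F7 is on C6, C6 is joined to C4 and C4 to Si2, so Si2 and F7 stand at the two ends of a chain of four atoms. The step as drawn is `COC(=O)c1ccc([C@@H:6]([F:7])[CH2:4][SiH3:2])cc1>>COC(=O)c1ccc([CH:6]=[CH2:4])cc1.[F:7][SiH3:2]`. On the right stand `[CH2:4]=[CH:6]c1ccc(C(=O)OC)cc1`, which keeps the ring and the ester group, and `[F:7][SiH3:2]`, the silyl fluoride. Si2-F7 forms, Si2-C4 and C6-F7 break, and C4-C6 rises to a double bond.

The step drawn here, read from left to right, is a four-centre beta-elimination of a 2-substituted ethylsilane.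

What should the structures lead one to expect? The forecaster reasoned that electrophilic silicon would find its best partner in fluorine. Si2-F7 should therefore change before C6-F7. The forecaster pictured a path in two stages: fluorine passing to silicon, then silicon leaving to unmask the alkene. The forecaster reasoned that the strong silicon-fluorine bond would make the step strongly downhill and the transition state early. The forecaster argued that the para ester group should disfavour positive charge on C6 and raise the barrier. It reasoned that the carbon-silicon bond should stabilise that charge and keep the step feasible. The forecaster judged the height of the barrier from the four-centre geometry and the strength of the carbon-fluorine bond.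

Now the calculation. Unless something else is named, an energy here is an electronic energy at B3LYP-D3(BJ)/def2-SVP in the gas phase, and a barrier is counted from the minimum at the reactant end of the path. Three contacts are the ones to watch along the path: Si2-F7, Si2-C4 and C6-F7. The bond orders are of Wiberg's kind, in the IAO basis. At 25% of the stretch of the path in which the bonds change the electronic energy at B3LYP-D3(BJ)/def2-SVP in the gas phase is 17.2 kcal/mol above the minimum at the reactant end of the path, with Si2-F7 at 2.13 Å (bond order 0.14), Si2-C4 at 1.94 Å (0.84), C6-F7 at 1.54 Å (0.71).

Where does the transition state lie? The transition state comes at 51% of the stretch of the path in which the bonds change.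

How high is that saddle point? The calculation gives a barrier of 30.3 kcal/mol in electronic energy above the minimum at the reactant end of the path at ωB97M-V/def2-TZVP//B3LYP-D3(BJ)/def2-SVP in the gas phase. Next comes a barrier of 32.2 kcal/mol in electronic energy above the minimum at the reactant end of the path at B3LYP-D3(BJ)/def2-SVP in the gas phase. The blind forecast of 32.0 kcal/mol for the barrier in electronic energy above the minimum at the reactant end of the path at B3LYP-D3(BJ)/def2-SVP in the gas phase lies 0.2 kcal/mol under the calculated value and counts as a hit.

On its position, the blind forecast that the transition state would be early does not hold: the three forming and breaking bonds have made 50% of their change in bond order at the transition state, on average: by that measure (under 40% early, over 60% late) it is central; where it lies on the way, in per cent of the stretch, is another measure.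

Now the shape of the path. The blind forecast that the path would run in two stages does not hold: the path has a single stage.

Do the bonds change together or one after the other? Along the path Si2-C4 lags behind C6-F7. The blind forecast that Si2-F7 would change before C6-F7 along the path stays open: the calculation does not settle it.

Past the saddle point, look at C6-F7 and Si2-C4 once more. At 74% of the stretch of the path in which the bonds change the electronic energy at B3LYP-D3(BJ)/def2-SVP in the gas phase is 21.7 kcal/mol above the minimum at the reactant end of the path, with Si2-F7 at 1.71 Å (bond order 0.56), Si2-C4 at 2.30 Å (0.28), C6-F7 at 2.21 Å (0.06). The point at 74% of that stretch is not the path's end: its energy stands 37.2 kcal/mol above the minimum at the product end of the path. The calculation arrives at a reaction energy of -15.5 kcal/mol in electronic energy between the minima at the two ends of the path at B3LYP-D3(BJ)/def2-SVP in the gas phase.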